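`[C-:1]#[O+:8].NC(=O)[C:9](=O)[NH2:2]`

Two bonds have to be made and one broken here: C1-C9 and C1-N2 form, C9-N2 breaks, in `[C-:1]#[O+:8].NC(=O)[C:9](=O)[NH2:2]>>NC(=O)[C:9](=O)[C:1](=[O:8])[NH2:2]`. Let us read the two sides of the board slowly. On the left we have carbon monoxide, `[C-:1]#[O+:8]`, with C1 carrying the formal negative charge and O8 the formal positive one. Next to it stands `NC(=O)[C:9](=O)[NH2:2]`, where N2 is an amino nitrogen on C9, and C9 also carries a doubly bonded oxygen and the second amide carbon.

On the right, in `NC(=O)[C:9](=O)[C:1](=[O:8])[NH2:2]`, C1 stands between C9 and N2 and keeps O8. We now have three carbons in a row, each with a doubly bonded oxygen, and an amino nitrogen at each end of the chain. The formal charges are gone, and C1-O8, drawn as a triple bond on the left, is drawn as a double bond on the right. So C1 has to bind both C9 and N2 in the same step, while C9 lets N2 go. The transition state has a ring of three atoms, C1, C9 and N2, and C1-O8 lies outside that ring.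

That leaves several things open. Where along the path does the transition state lie? How high does it stand? Do the bonds change together, or one after the other? And do we meet an intermediate on the way?

We fix our terms for the walk. Unless something else is named, an energy here is an electronic energy at B3LYP-D3(BJ)/def2-SVP in the gas phase, and a barrier is counted from the complex of the two partners. For the bonds, the charges are IAO charges and the bond orders are of Wiberg's kind, in the IAO basis.

Let us walk from the reactant end, and the place to stop is the top of the profile, where we want the changing bonds in view. The transition state lies at 48% of the stretch of the path in which the bonds change, and judged by how far the bond changes have come, the transition state is central. We look at C1, C9 and N2 there, the three atoms of the ring: at 48% of the stretch of the path in which the bonds change the electronic energy at B3LYP-D3(BJ)/def2-SVP in the gas phase is 59.8 kcal/mol above the complex of the two partners, with C1-C9 at 1.57 Å (bond order 0.78), C1-N2 at 1.78 Å (0.54), C9-N2 at 1.60 Å (0.71).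

What does that structure come to as a barrier? The calculation gives a barrier of 59.8 kcal/mol in electronic energy above the complex of the two partners at B3LYP-D3(BJ)/def2-SVP in the gas phase. Beside it stands a barrier of 64.3 kcal/mol in electronic energy above the complex of the two partners at ωB97M-V/def2-TZVP//B3LYP-D3(BJ)/def2-SVP in the gas phase.

Now we compare the bonds in that same structure. How does C1-C9 stand against the other two? At the transition state, C1-N2 is less advanced than C1-C9, and at the transition state, C9-N2 is less advanced than C1-C9.

And over the whole walk, do the changes come in a sequence? Along the path C1-N2 lags behind C1-C9, and along the path C1-C9 changes before C9-N2. We can put each bond on one scale of progress: C1-C9 reaches half of its change at 30% of the stretch of the path in which the bonds change, C1-N2 reaches half of its change at 53% of that stretch, and C9-N2 reaches half of its change at 52% of that stretch.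

Is there a stop for an intermediate anywhere along this walk? The path runs in one stage.

Our next look is at the close of that stretch: at 100% of the stretch of the path in which the bonds change the electronic energy at B3LYP-D3(BJ)/def2-SVP in the gas phase is 16.4 kcal/mol above the complex of the two partners, with C1-C9 at 1.53 Å (bond order 0.88), C1-N2 at 1.39 Å (1.14), C9-N2 at 2.21 Å (0.06). The point at 100% of that stretch is not the path's end: its energy stands 16.1 kcal/mol above the minimum at the product end of the path. The step carries a 0.3 kcal/mol reaction energy in electronic energy between the minima at the two ends of the path at B3LYP-D3(BJ)/def2-SVP in the gas phase.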